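Read from the drawn structures, the diene `[CH2:4]=[CH:7]/[CH:1]=[CH:6]/Br` carries a bromine atom on C6, one of its two terminal carbons, while the other terminus, C4, is an unsubstituted methylene end. The alkene `[CH2:9]=[CH:8]C(=O)OC` bears a methyl ester group on C8, and C9 is again a methylene end. In the product `COC(=O)[C@H:8]1[CH2:9][CH2:4][CH:7]=[CH:1][C@H:6]1Br` a six-membered carbocycle has closed. C4-C9 forms and C6-C8 forms, so the bromine-bearing carbon and the ester-bearing carbon end up as neighbours. C4-C7 drops to a single bond, C1-C6 drops to a single bond, C9-C8 drops to a single bond, and C7-C1 rises to a double bond. At the saddle point the reacting atoms form a ring of six atoms, in an endo arrangement with the diene s-cis.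

How high does this saddle point lie, and how does the answer depend on the kind of energy in which it is quoted? A convention is needed before any value is given: unless something else is named, an energy here is an electronic energy at ωB97M-V/def2-TZVP on geometries from B3LYP-D3(BJ)/def2-SVP in the gas phase, and a barrier is counted from the separated molecules. On that footing the calculation finds a 16.7 kcal/mol barrier in electronic energy above the separated molecules at ωB97M-V/def2-TZVP//B3LYP-D3(BJ)/def2-SVP in the gas phase.

Zero-point energy is the vibrational energy that a molecule retains even in its lowest vibrational state. With this term included, the same saddle point stands at an 18.6 kcal/mol barrier in electronic energy with zero-point energy above the separated molecules at ωB97M-V/def2-TZVP//B3LYP-D3(BJ)/def2-SVP in the gas phase. As for the correction itself, going from electronic energy to electronic energy with zero-point energy at B3LYP-D3(BJ)/def2-SVP in the gas phase raises the barrier, counted from the separated molecules, by 1.9 kcal/mol. Quoted thermally, the computed value is a 17.7 kcal/mol barrier in enthalpy above the separated molecules at ωB97M-V/def2-TZVP//B3LYP-D3(BJ)/def2-SVP in the gas phase.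

What does the step to free energy do? Here going from electronic energy to free energy (harmonic, 1 atm) at B3LYP-D3(BJ)/def2-SVP in the gas phase raises the barrier, counted from the separated molecules, by 15.4 kcal/mol. The result is a 32.1 kcal/mol barrier in free energy (harmonic, 1 atm) above the separated molecules at ωB97M-V/def2-TZVP//B3LYP-D3(BJ)/def2-SVP in the gas phase. Treating the low modes differently yields a 32.7 kcal/mol barrier in free energy (low modes after Grimme, 1 atm) above the separated molecules at ωB97M-V/def2-TZVP//B3LYP-D3(BJ)/def2-SVP in the gas phase. The standard state remains to be chosen. In the harmonic treatment the other choice gives a 30.2 kcal/mol barrier in free energy (harmonic, 1 M) above the separated molecules at ωB97M-V/def2-TZVP//B3LYP-D3(BJ)/def2-SVP in the gas phase. With both changes applied, the saddle point is quoted as a 30.8 kcal/mol barrier in free energy (low modes after Grimme, 1 M) above the separated molecules at ωB97M-V/def2-TZVP//B3LYP-D3(BJ)/def2-SVP in the gas phase.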